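`C[SiH2:6][CH2:4]/[CH:3]=[CH:8]/c1ccccn1`

The bonds at stake are Si6-C4 and Si6-C8, in the step drawn as `C[SiH2:6][CH2:4]/[CH:3]=[CH:8]/c1ccccn1>>C[SiH2:6][C@H:8](c1ccccn1)[CH:3]=[CH2:4]`. Si6-C8 forms and Si6-C4 breaks. As drawn, from left to right, this step is a 1,3-silyl shift of an allylsilane.

Silicon carries a methyl group and two hydrogens on both sides of the arrow. In the reactant, Si6 is bonded to the methylene carbon C4, a double bond joins C3 and C8, and C8 bears the pyridine ring through the ring carbon next to nitrogen. In the product, Si6 is bonded to C8, which also holds the pyridine ring, one hydrogen and C3, while C4 is the terminal methylene of a vinyl group. The drawn structures also require that C3-C8 drops to a single bond and C4-C3 rises to a double bond. Silicon thus moves between the two ends of a three-carbon chain.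

Does it make this move in one passage, or does an intermediate lie on the way? Where between reactant and product does the saddle point stand, and which of the two silicon-carbon bonds has gone further there? What happens to the charge on the end carbons? How high is the barrier, and where does the step end?

The path has a single stage, and its saddle point has a single imaginary frequency of 283i cm-1. Two distances frame the motion: an Si6-C4 distance of 1.91 Å at the reactant end of the path and an Si6-C8 distance of 1.93 Å at the product end of the path. Between them comes a structure with Si6-C8 at 2.38 Å and Si6-C4 at 2.42 Å at the transition state.

The charges are IAO charges and the bond orders are of Wiberg's kind, in the IAO basis, at B3LYP-D3(BJ)/def2-SVP. That structure has a bond order of 0.23 for Si6-C8 at the transition state and a bond order of 0.21 for Si6-C4. Along the chain, the carbon-carbon links stand at a bond order of 1.35 for C4-C3 and a bond order of 1.22 for C3-C8. Si6-C8 has covered 25% of the way to its product bond order, and Si6-C4 has covered 79% of the way to its product bond order. Along the path Si6-C8 lags behind Si6-C4. The two forming and breaking bonds have made 52% of their change in bond order on average at the transition state, and this is a central transition state.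

And the charge on the end carbons? The calculation sets C4 with a charge of -0.51 e at the reactant end of the path beside C4 with a charge of -0.40 e at the transition state. At the other end of the chain stand C8 with a charge of -0.17 e at the reactant end of the path and C8 with a charge of -0.28 e at the transition state.

How high, then, is this saddle point? Unless something else is named, an energy here is an electronic energy at PBE0-D3(BJ)/def2-TZVP on geometries from B3LYP-D3(BJ)/def2-SVP in the gas phase, and a barrier is counted from the reactant at its lowest located minimum. The calculation gives a barrier of 40.6 kcal/mol above the reactant at its lowest located minimum, in electronic energy at PBE0-D3(BJ)/def2-TZVP//B3LYP-D3(BJ)/def2-SVP in the gas phase. Does a continuum medium move the barrier? Going from the gas phase to the SMD (solvation model based on density) continuum model of acetonitrile at B3LYP-D3(BJ)/def2-SVP, in electronic energy, moves the barrier, counted from the reactant at its lowest located minimum, by 0.4 kcal/mol, which counts as about the same. The step ends with a reaction energy of 5.0 kcal/mol between the reactant and the product, each at its lowest located minimum, in electronic energy at PBE0-D3(BJ)/def2-TZVP//B3LYP-D3(BJ)/def2-SVP in the gas phase.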